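Notes to self. The forecaster had the drawn structures, the bonds that change, the level and the medium, and it saw no number from the calculation.

The step as drawn: `[cH:6]1[cH:3][n:4][n:8][cH:9][n:5]1.C/[CH:2]=[CH:10]/C>>C[C@@H:2]1[C@@H:3]2[CH:6]=[N:5][C@@H:9]([N:8]=[N:4]2)[C@H:10]1C`. As drawn, from left to right, this step is a Diels-Alder reaction of an azine with an alkene or allene. Partner A is `[cH:6]1[cH:3][n:4][n:8][cH:9][n:5]1`, which bears C3, N4, N5, C6, N8 and C9, and partner B is `C/[CH:2]=[CH:10]/C`, which bears C2 and C10.

Reading the drawing first. Partner A is a six-membered ring running C3, N4, N8, C9, N5, C6 and back to C3. Partner B is an alkene with one methyl on C2 and one on C10. Two bonds form, C3-C2 and C9-C10, so the ring gets bridged across C3 and C9. In the product, N4-N8 rises to a double bond, C6-N5 rises to a double bond and C2-C10 drops to a single bond. C9 sits between N8 and N5, while C3 sits between N4 and C6.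

Now the forecast. The forecaster reasoned that the nitrogen-rich ring would act as the acceptor and the alkene as the donor. With one methyl on each end, the alkene should leave any difference between the two new bonds to the ring. The forecaster judged C9 to be the most electron-deficient carbon of the ring, and it expected the alkene carbon approaching C9 to be bonded more tightly. From that it expected C9-C10 to be clearly shorter than C3-C2 at the saddle point. The forecaster judged that the alkene would lack strong donor groups and that the ring would be only moderately electron-poor, and it reasoned its way to a barrier figure from those two points. It expected neither bond to be far along, with the transition state central on the path from the weak complex to the bicyclic product.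

Now the calculation. The level is ωB97M-V/def2-TZVP//B3LYP-D3(BJ)/def2-SVP in the gas phase, the energies are given in electronic energy and a barrier is counted from the complex of the two partners, unless something else is named. A first number splits cleanly into parts: the calculation has a 16.9 kcal/mol barrier in electronic energy above the separated molecules at B3LYP-D3(BJ)/def2-SVP in the gas phase. The 24.5 kcal/mol of electronic energy to distort partner A, the 14.5 kcal/mol of electronic energy to distort partner B and the electronic interaction energy of -22.1 kcal/mol between them add up to the barrier of 16.9 kcal/mol in electronic energy above the separated molecules at B3LYP-D3(BJ)/def2-SVP in the gas phase. The electronic distortion energy of partner A at B3LYP-D3(BJ)/def2-SVP in the gas phase, 24.5 kcal/mol, is larger than that of partner B, 14.5 kcal/mol. Back on the convention set above, the number to judge is a 24.8 kcal/mol barrier in electronic energy above the complex of the two partners at ωB97M-V/def2-TZVP//B3LYP-D3(BJ)/def2-SVP in the gas phase. The blind forecast of 27.0 kcal/mol for the barrier in electronic energy above the complex of the two partners at ωB97M-V/def2-TZVP//B3LYP-D3(BJ)/def2-SVP in the gas phase came out 2.2 kcal/mol too high. The other end of the path brings a reaction energy of -14.6 kcal/mol in electronic energy between the minima at the two ends of the path at ωB97M-V/def2-TZVP//B3LYP-D3(BJ)/def2-SVP in the gas phase.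

Next the geometry of the saddle point, one new bond at a time. The optimised structure has C3-C2 measuring 2.15 Å at the transition state. The forecast of 2.45 Å for C3-C2 came out 0.30 Å too long. The second new bond shows C9-C10 measuring 2.12 Å. The forecast of 2.15 Å for C9-C10 came out 0.03 Å too long, which counts as a hit. C3-C2 at the transition state, 2.15 Å, and C9-C10, 2.12 Å, are about the same. For reference, the product has C3-C2 measuring 1.57 Å at the product end of the path and C9-C10 measuring 1.56 Å.

One definition for the last question: by bond order is meant the Wiberg bond order in the IAO basis, by charge the IAO charge, at B3LYP-D3(BJ)/def2-SVP. The bond order of C3-C2 at the transition state, 0.39, and that of C9-C10, 0.40, are about the same. C3-C2 has covered 42% of the way to its product bond order at the transition state, and C9-C10 has covered 43% of the way to its product bond order. At the transition state, C9-C10 and C3-C2 are about equally far along. In the old ring the same structure carries a bond order of 1.63 for N4-N8 at the transition state and a bond order of 1.62 for C6-N5. The alkene's own bond has a bond order of 1.43 for C2-C10. The path runs in one stage, and along the path C9-C10 and C3-C2 change together. Over the whole step, the two forming bonds have made 42% of their change in bond order on average at the transition state, with a synchronicity of 0.99 at the transition state. The blind forecast that the transition state would be central holds: the transition state is central.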